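Take `CC/[CH:3]=[N+:2](/C)[O-:6].FC(F)(F)C(F)(F)[CH:8]=[CH2:5]>>CC[C@H:3]1[N:2](C)[O:6][CH2:5][C@H:8]1C(F)(F)C(F)(F)F`: which bonds have to be made, and which broken? Two bonds form, C3-C8 and O6-C5. None of the bonds drawn on the left breaks outright, but C3-N2 drops to a single bond, and C8-C5 drops to a single bond as well. The step drawn here, read from left to right, is a 1,3-dipolar cycloaddition of a nitrone to an alkene.

Before trusting any energy for this step, a sceptic wants to know which structures it belongs to. The saddle point and the minima on both sides were optimised at B3LYP-D3(BJ)/def2-SVP in the gas phase. At the saddle point the reacting atoms form a ring of five atoms, and the shape of this transition state is exo. Every further level named below is a single point on those structures. So what has to be known next? How high is the barrier at each level, and by how much do the numbers differ?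

What follows is electronic energy at B3LYP-D3(BJ)/def2-SVP in the gas phase, with each barrier counted from the separated molecules, wherever nothing else is named. The starting number is a barrier of 5.5 kcal/mol above the separated molecules, in electronic energy at B3LYP-D3(BJ)/def2-SVP in the gas phase. What does the whole step release? The calculation arrives at a reaction energy that comes to -30.3 kcal/mol between the separate, relaxed molecules of the two sides, in electronic energy at B3LYP-D3(BJ)/def2-SVP in the gas phase.

Can one level be taken at its word? That needs a look at the others, and B3LYP/6-31G(d) comes next. Its barrier stands as a barrier of 14.0 kcal/mol above the separated molecules, in electronic energy at B3LYP/6-31G(d)//B3LYP-D3(BJ)/def2-SVP in the gas phase. For the whole step the same level has a reaction energy that comes to -23.5 kcal/mol between the separate, relaxed molecules of the two sides, in electronic energy at B3LYP/6-31G(d)//B3LYP-D3(BJ)/def2-SVP in the gas phase. How large is the shift? From B3LYP-D3(BJ)/def2-SVP to B3LYP/6-31G(d)//B3LYP-D3(BJ)/def2-SVP the barrier, counted from the separated molecules, rises by 8.5 kcal/mol; both barriers are in electronic energy in the gas phase.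

What of ωB97X-D/def2-SVP, which carries the basis set of the optimisation? Here the step has a barrier of 7.6 kcal/mol above the separated molecules, in electronic energy at ωB97X-D/def2-SVP//B3LYP-D3(BJ)/def2-SVP in the gas phase. Its reaction comes out as a reaction energy that comes to -37.1 kcal/mol between the separate, relaxed molecules of the two sides, in electronic energy at ωB97X-D/def2-SVP//B3LYP-D3(BJ)/def2-SVP in the gas phase. And the shift? From B3LYP-D3(BJ)/def2-SVP to ωB97X-D/def2-SVP//B3LYP-D3(BJ)/def2-SVP the barrier, counted from the separated molecules, rises by 2.1 kcal/mol; both barriers are in electronic energy in the gas phase.

One level remains, and it assigns the step a barrier of 11.7 kcal/mol above the separated molecules, in electronic energy at ωB97M-V/def2-TZVP//B3LYP-D3(BJ)/def2-SVP in the gas phase. The reaction stands at a reaction energy that comes to -31.7 kcal/mol between the separate, relaxed molecules of the two sides, in electronic energy at ωB97M-V/def2-TZVP//B3LYP-D3(BJ)/def2-SVP in the gas phase. What is left to ask is the size of this last shift: from B3LYP-D3(BJ)/def2-SVP to ωB97M-V/def2-TZVP//B3LYP-D3(BJ)/def2-SVP the barrier, counted from the separated molecules, rises by 6.2 kcal/mol; both barriers are in electronic energy in the gas phase.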